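`Br[C:8]([CH:1]=[CH2:4])=[CH2:9].C/[N:5]=[CH:3]/c1cccnc1`

A bromine sits on C8 of the diene, flanked by the methylene end C9 and by C1, which carries the other methylene end, C4; the partner bears a methyl group on N5 and a pyridyl ring on C3, in the reaction as drawn, `Br[C:8]([CH:1]=[CH2:4])=[CH2:9].C/[N:5]=[CH:3]/c1cccnc1>>C[N:5]1[CH2:4][CH:1]=[C:8](Br)[CH2:9][C@@H:3]1c1cccnc1`. As drawn, from left to right, this step is a hetero-Diels-Alder reaction of a diene with a heterodienophile. Two bonds form, C9-C3 and C4-N5. C8-C1 rises to a double bond. C9-C8, C1-C4 and C3-N5 each drop to a single bond. The product holds a six-membered ring with the bromine on C8, and the pyridyl ring stays on C3. The reacting atoms form a ring of six atoms in the exo transition state.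

The forecaster reasoned that the methyl group and the pyridyl ring left the imine unactivated. It reasoned that no strong polarization would drive the bonding. The diene was also expected to pay for reaching its cisoid arrangement. An unactivated imine and the absence of a catalyst were expected to push the barrier up. For the reaction energy, the forecaster reasoned that trading two pi bonds for two sigma bonds would release much energy. It argued that a carbon-nitrogen pi bond was worth more than a carbon-carbon one. The imine's lost conjugation with the pyridyl ring was expected to reduce the release as well.

Unless something else is named, barriers are counted from the separated molecules and given in electronic energy, in the gas phase, at ωB97M-V/def2-TZVP//B3LYP-D3(BJ)/def2-SVP. The calculation gives a 21.2 kcal/mol barrier above the separated molecules, in electronic energy at ωB97M-V/def2-TZVP//B3LYP-D3(BJ)/def2-SVP in the gas phase. For the height of this saddle point, the blind forecast of 27.0 kcal/mol for the barrier in electronic energy above the separated molecules at ωB97M-V/def2-TZVP//B3LYP-D3(BJ)/def2-SVP in the gas phase proved 5.8 kcal/mol too high.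

Zero-point energy is the vibrational energy that a molecule keeps even at absolute zero. With that term, the same saddle point stands at a 23.0 kcal/mol barrier above the separated molecules, in electronic energy with zero-point energy at ωB97M-V/def2-TZVP//B3LYP-D3(BJ)/def2-SVP in the gas phase. Enthalpy brings a 22.3 kcal/mol barrier above the separated molecules, in enthalpy at ωB97M-V/def2-TZVP//B3LYP-D3(BJ)/def2-SVP in the gas phase. Free energy in its harmonic form brings a 36.5 kcal/mol barrier above the separated molecules, in free energy (harmonic, 1 atm) at ωB97M-V/def2-TZVP//B3LYP-D3(BJ)/def2-SVP in the gas phase. Another treatment of the low modes yields a 37.4 kcal/mol barrier above the separated molecules, in free energy (low modes after Grimme, 1 atm) at ωB97M-V/def2-TZVP//B3LYP-D3(BJ)/def2-SVP in the gas phase. A change of standard state yields a 34.6 kcal/mol barrier above the separated molecules, in free energy (harmonic, 1 M) at ωB97M-V/def2-TZVP//B3LYP-D3(BJ)/def2-SVP in the gas phase. The same standard state with the Grimme treatment of the low modes yields a 35.5 kcal/mol barrier above the separated molecules, in free energy (low modes after Grimme, 1 M) at ωB97M-V/def2-TZVP//B3LYP-D3(BJ)/def2-SVP in the gas phase.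

Turning to the electronic structure method, one set of structures, the saddle point and the minima on both sides as optimised at B3LYP-D3(BJ)/def2-SVP, gives a barrier in electronic energy above the separated molecules in the gas phase of 14.3 kcal/mol at B3LYP-D3(BJ)/def2-SVP, 14.3 kcal/mol at B3LYP-D3(BJ)/6-31G(d), 12.4 kcal/mol at PBE0-D3(BJ)/def2-SVP and 21.2 kcal/mol at ωB97M-V/def2-TZVP. From B3LYP-D3(BJ)/def2-SVP to B3LYP-D3(BJ)/6-31G(d)//B3LYP-D3(BJ)/def2-SVP the barrier, counted from the separated molecules, moves by 0.0 kcal/mol: the two values count as about the same; both barriers are in electronic energy in the gas phase. With B3LYP-D3(BJ)/def2-SVP as the reference, PBE0-D3(BJ)/def2-SVP//B3LYP-D3(BJ)/def2-SVP gives a barrier, counted from the separated molecules, that is 1.9 kcal/mol lower, in electronic energy in the gas phase.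

Continuum models of two solvents come last. At B3LYP-D3(BJ)/def2-SVP, in electronic energy, a conductor-like polarizable continuum model of acetonitrile in place of the gas phase moves the barrier, counted from the separated molecules, by 0.8 kcal/mol: the two values count as about the same. At B3LYP-D3(BJ)/def2-SVP, in electronic energy, the SMD (solvation model based on density) continuum model of acetonitrile in place of the gas phase moves the barrier, counted from the separated molecules, by 0.1 kcal/mol: the two values count as about the same. At B3LYP-D3(BJ)/def2-SVP, in electronic energy, a conductor-like polarizable continuum model of toluene in place of the gas phase moves the barrier, counted from the separated molecules, by 0.5 kcal/mol: the two values count as about the same. At B3LYP-D3(BJ)/def2-SVP, in electronic energy, the SMD (solvation model based on density) continuum model of toluene in place of the gas phase moves the barrier, counted from the separated molecules, by 0.1 kcal/mol: the two values count as about the same.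

The step ends with a reaction energy that comes to -26.0 kcal/mol between the minima at the two ends of the path, in electronic energy at B3LYP-D3(BJ)/def2-SVP in the gas phase. The calculation also has a reaction energy that comes to -28.1 kcal/mol between the minima at the two ends of the path, in electronic energy at ωB97M-V/def2-TZVP//B3LYP-D3(BJ)/def2-SVP in the gas phase. The two sides show a reaction energy that comes to -33.4 kcal/mol between the separate, relaxed molecules of the two sides, in electronic energy at ωB97M-V/def2-TZVP//B3LYP-D3(BJ)/def2-SVP in the gas phase. The blind forecast of -28.0 kcal/mol for the reaction energy in electronic energy between the separate, relaxed molecules of the two sides at ωB97M-V/def2-TZVP//B3LYP-D3(BJ)/def2-SVP in the gas phase proved 5.4 kcal/mol too high.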